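A chlorine and an isopropyl group sit on neighbouring carbons of a small ring ketone, and the reaction as drawn opens that ring: `CC(C)[C:1]1=[CH:9][C:4](=O)[C@@H:3]1Cl>>CC(C)/[C:1]([CH:9]=[C:4]=O)=[CH:3]\Cl`. The step drawn here, read from left to right, is an electrocyclic ring opening of a cyclobutenone to a vinylketene.

The ring of the reactant has four carbons, joined in the order C1, C9, C4, C3, with C3 bonded back to C1. C1 carries the isopropyl group and has a double bond to C9, which carries one hydrogen. C4 is the carbonyl carbon, with single bonds to C9 and C3 in the ring. C3 is the one saturated ring carbon: it carries the chlorine and one hydrogen, and it is a stereocentre as drawn. The chlorine therefore stands on the carbon next to the carbonyl carbon, and that same carbon is bonded to the isopropyl-bearing C1. None of the bonds inside the isopropyl group changes, and neither does the bond to chlorine.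

C4-C3, the single bond between the carbonyl carbon and the chlorine-bearing carbon, breaks. It is the one bond that breaks, and no bond forms between atoms that were apart. The other three changes are changes of order between atoms already joined. C4-C9 rises to a double bond. C1-C3 rises to a double bond. C9-C1 drops to a single bond.

What is new in the open chain `CC(C)/[C:1]([CH:9]=[C:4]=O)=[CH:3]\Cl` is a ketene unit, in which C4 has double bonds to C9 and to its oxygen, and an alkene at C1-C3, where C3 keeps its chlorine and hydrogen and has lost its stereocentre.

Gas phase, electronic energies, barriers from the reactant at its lowest located minimum; the geometries come from B3LYP-D3(BJ)/def2-SVP. Between B3LYP/def2-SVP and B3LYP-D3(BJ)/def2-SVP this step's barrier moves by -0.3 kcal/mol: from 22.8 kcal/mol to 22.5 kcal/mol. Its class, 578 steps computed alike, has a median of -0.5 kcal/mol for that change, with eight of ten from -1.3 kcal/mol to +0.1 kcal/mol: this step lies inside that span. A small median move, -0.5 kcal/mol: on a next step of this class computed alike allow for 0.8 kcal/mol around the barrier at B3LYP/def2-SVP with the median added: so near the sum came to the barrier at B3LYP-D3(BJ)/def2-SVP in eight of ten or more of these steps. On this step itself 22.8 kcal/mol with the median added gives 22.3 kcal/mol, 0.2 kcal/mol from the 22.5 kcal/mol at B3LYP-D3(BJ)/def2-SVP: within that allowance.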